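The bonds to make and break all stand on this one line: `C1CC([C:8]#[N+:6][S-:9])C1.CC(C)(C)[C:2]#[CH:3]>>CC(C)(C)[c:2]1[c:8](C2CCC2)[n:6][s:9][cH:3]1`. Two bonds form, C8-C2 and S9-C3, and nothing in the drawing breaks outright: the two partners join at two points. C8-N6 and C2-C3 stay in place, yet each starts as a triple bond and ends as a bond of a ring.

Take the partner on the left. It is a chain of three atoms, C8, N6 and S9, hung on a cyclobutyl ring at C8. N6 carries the formal plus charge and S9 the formal minus charge, which makes this a nitrile sulfide. C8 already has its four bonds, three of them to N6, so a new bond at C8 has to be paid for out of the C8-N6 triple bond. S9 stands at the open end of the chain, joined to N6 alone, and the new bond at S9 comes on top of that link.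

The other partner is a terminal alkyne. C3 carries the one hydrogen and C2 carries the tert-butyl group, and the two are tied by a triple bond. Any new bond at C2 or C3 has to be paid for out of that triple bond, the same bookkeeping as on the other partner.

Which end goes where? The drawing settles that: C8 joins C2, and S9 joins C3. The cyclobutyl ring and the tert-butyl group therefore land on neighbouring ring carbons, and the hydrogen on C3 ends up beside sulfur. Neither of those two groups takes part in the bond changes; they ride along on the atoms that carry them.

The product is an isothiazole, a ring of five atoms in which sulfur and nitrogen stay bonded to each other. The formal charges of the chain are gone in the product, which is a neutral molecule as drawn.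

Each number in a solvent rests on single points at the gas-phase geometries, in electronic energy at B3LYP-D3(BJ)/def2-SVP, and is set against the gas phase; the barrier is counted from the complex of the two partners; up to 0.5 kcal/mol counts as about the same. The calculation gives this ring closure a barrier of 17.8 kcal/mol in the gas phase. In the conductor-like model acetonitrile raises the barrier by 2.1 kcal/mol and toluene raises it by 1.1 kcal/mol. In SMD acetonitrile raises the barrier by 2.1 kcal/mol and toluene raises it by 1.4 kcal/mol. The conductor-like model and SMD lie within 0.5 kcal/mol of each other in the barrier, for each solvent. Charges are IAO charges. The labelled atoms are C8, N6 and S9 of the chain and C2 and C3 of the alkyne; C8-C2 and S9-C3 are the new bonds, and C8-N6 and C2-C3 are the triple bonds as drawn that become bonds of the ring. At the transition state the labelled atoms bear about as much charge, signs aside, as at the reactant end of the path. Of every 100 steps computed alike whose labelled atoms bear about as much charge, signs aside, at the transition state, acetonitrile in the conductor-like model lowers the barrier in 48, leaves it about the same in 35 and raises it in 17: this step is one of the 17 with the higher barrier; in SMD acetonitrile raises this step's barrier.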